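`C=C/[CH:9]=[N+:1](/C)[CH2-:6].C/[CH:2]=[CH:3]/OC(F)(F)F`

How far does the barrier of this ring closure move when the trifluoromethoxy group on C3 is replaced by a cyanomethyl group?

Let us start with what is drawn. The trifluoromethoxy member is `C=C/[CH:9]=[N+:1](/C)[CH2-:6].C/[CH:2]=[CH:3]/OC(F)(F)F>>C=C[C@@H:9]1[N:1](C)[CH2:6][C@@H:3](OC(F)(F)F)[C@@H:2]1C`, and the cyanomethyl member is `C=C/[CH:9]=[N+:1](/C)[CH2-:6].C/[CH:2]=[CH:3]/CC#N>>C=C[C@@H:9]1[N:1](C)[CH2:6][C@@H:3](CC#N)[C@@H:2]1C`. Both share the dipole `C=C/[CH:9]=[N+:1](\[CH2-:6])C`, a chain of C9, N1 and C6 with a vinyl group on C9, a methyl group on N1 and a methylene end at C6. The alkene carbons are C2, which carries a methyl group, and C3, which carries the group we are changing. Two bonds form, C9-C2 and C6-C3. C2-C3 drops to a single bond, and so does C9-N1.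

Now notice where the change sits. The varied group stands directly on C3, an atom that gains a new bond. In one member C3 holds an oxygen, and in the other a methylene carbon that leads on to the cyano group.

That leaves several open questions. Does the barrier move at all? Does C6-C3, the bond at the changed carbon, come along any differently? What about its partner C9-C2? How evenly do the two bonds change, and where does each step end?

Take the barrier to begin with. Before any figure, the convention: unless something else is named, an energy here is an electronic energy at ωB97M-V/def2-TZVP on geometries from B3LYP-D3(BJ)/def2-SVP in the gas phase and a barrier is counted from the separated molecules. In the calculation, from the trifluoromethoxy member to the cyanomethyl member the barrier in electronic energy above the separated molecules at ωB97M-V/def2-TZVP//B3LYP-D3(BJ)/def2-SVP in the gas phase goes up by 1.6 kcal/mol, from 1.9 kcal/mol to 3.5 kcal/mol.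

Next, look at each transition state in turn. In each member the reacting atoms form a ring of five atoms, and the transition state is exo. Endo and exo go by the alkene's methyl group here, and not by the group that is varied. As for the position on the path, the transition state is early in both members.

For the bonds, one convention again: the bond orders are of Wiberg's kind, in the IAO basis, at B3LYP-D3(BJ)/def2-SVP. The bond to ask about is C6-C3, at the carbon that carries the change, and then C9-C2. Placed side by side, the two members are about the same in the mean share of their change in bond order that the two forming bonds have made, the share of its change in bond order that C9-C2 has made and the share of its change in bond order that C6-C3 has made, all at the transition state.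

Now the evenness of the bond changes, which the synchronicity expresses. Here the calculation has the synchronicity at the transition state of the trifluoromethoxy member, 0.75, is smaller than that at the transition state of the cyanomethyl member, 0.82.

Where does each step end? The trifluoromethoxy member closes to `C=C[C@H:9]1[C@@H:2](C)[C@H:3](OC(F)(F)F)[CH2:6][N:1]1C` and the cyanomethyl member to `C=C[C@H:9]1[C@@H:2](C)[C@H:3](CC#N)[CH2:6][N:1]1C`, each a five-membered ring of N1, C9, C2, C3 and C6. For these two ends, the computed result is that the reaction energy in electronic energy between the separate, relaxed molecules of the two sides at ωB97M-V/def2-TZVP//B3LYP-D3(BJ)/def2-SVP in the gas phase for the cyanomethyl member, -67.3 kcal/mol, is higher than that for the trifluoromethoxy member, -70.0 kcal/mol.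

A final look at the two barriers closes the answer: in the calculation, the barrier in electronic energy above the separated molecules at B3LYP-D3(BJ)/def2-SVP in the gas phase for the trifluoromethoxy member, -1.9 kcal/mol, and that for the cyanomethyl member, -1.0 kcal/mol, are about the same.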